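The ring of atoms in which the bonds change belongs to this reaction: `[H]/N=[C:2](/N)[C:8](=O)[OH:6]>>O=[C:8]=[O:6].[H]/N=[CH:2]/N`. A carbon-hydrogen bond forms, a carbon-carbon bond breaks, a hydrogen-oxygen bond breaks and a carbon-oxygen single bond becomes a double bond: this step and the other members of its class, steps that start from one molecule, taken from two public data sets and computed anew, share this pattern of bonds. The sorting looks at the changing bonds and at which of them share an atom, at nothing beyond in the molecule; the members hold up to 10 non-hydrogen atoms.

At the saddle point that ring holds four atoms: C2, C8, O6 and H6. Each of these four atoms takes part in two of the four changing bonds. The starting molecule has two carbons, C2 and C8, joined by a single bond, and as drawn it has no ring and no formal charge. C2 is the centre of an amidine unit: it bears one nitrogen through a double bond, and that nitrogen carries a hydrogen, and it bears an amino group through a single bond. Both nitrogens stand outside the ring of reacting atoms. C8 is the carbon of a carboxylic acid group: it carries a carbonyl oxygen, which also stands outside that ring, and the hydroxyl oxygen O6, which carries H6. H6 passes from O6 to C2: O6-H6 breaks and C2-H6 forms. C8-C2 breaks in the same step, and this parts the molecule in two. C8-O6 rises to a double bond. The products are two molecules. One is carbon dioxide, in which C8 bears two double bonds to oxygen. The other is formamidine, in which C2 bears the former H6 where it once bore C8.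

Both barriers count from the minimum at the reactant end of the path, at B3LYP-D3(BJ)/def2-SVP, with geometries and harmonic frequencies of that level, as an ideal gas at 298.15 K and 1 atm; in this class one molecule passes through the saddle point. To reach a free energy of activation the electronic barrier is corrected for zero-point energy, for thermal enthalpy and, through minus the temperature times its change, for entropy. For this step the calculation gives 69.3 kcal/mol in electronic energy and 64.1 kcal/mol in free energy: its correction is -5.2 kcal/mol. -0.6 kcal/mol is the entropy term by itself: translation and nearly all rotation of the single molecule carry through to the saddle point unchanged. Over 191 counted steps of the class: a median correction of -5.2 kcal/mol, -6.4 kcal/mol to -3.9 kcal/mol for four in five; this step's correction lies inside that range. The rule to carry over: electronic barrier less 5.2 kcal/mol gives the barrier in free energy, within 1.3 kcal/mol for at least four in five counted steps. On this step the rule predicts 64.1 kcal/mol, the calculation finds 64.1 kcal/mol, 0.0 kcal/mol away, inside the margin.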